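In `[CH2:2]=[N+:8]=[N-:4].C[C:1](C)=[N:6]C(F)(F)F>>C[C:1]1(C)[CH2:2][N:8]=[N:4][N:6]1C(F)(F)F`, the bonds to be made are C2-C1 and N4-N6, and the drawn structures show no bond that breaks outright. The step drawn here, read from left to right, is a 1,3-dipolar cycloaddition of a diazo compound to an imine. Diazomethane, `[CH2:2]=[N+:8]=[N-:4]`, is a chain of three heavy atoms: C2 carries two hydrogens and is doubly bonded to N8, and N8 is doubly bonded to N4. The formal charges are plus on N8 and minus on N4, and the molecule is neutral overall. It has no substituent beyond the two hydrogens on C2. The imine, `C[C:1](C)=[N:6]C(F)(F)F`, has one reacting double bond, C1-N6. C1 carries two methyl groups, and N6 carries a trifluoromethyl group, whose carbon takes no part in the bond changes. C1 bears no hydrogen. Each new bond joins an end of the diazo chain to an atom of the imine double bond: C2, the carbon end, bonds to C1, the imine carbon, and N4, the outer nitrogen, bonds to N6, the imine nitrogen. N8, the central nitrogen, gains no new partner. C2-N8 drops to a single bond, and C1-N6 drops to a single bond. N8-N4 is drawn as a double bond in diazomethane and in the product. The product, `C[C:1]1(C)[CH2:2][N:8]=[N:4][N:6]1C(F)(F)F`, is a five-membered ring of C1, C2, N8, N4 and N6 with no formal charges. In it C1 keeps both methyl groups, C2 is a methylene group between C1 and N8, and N6 keeps the trifluoromethyl group. Gas phase, electronic energies, barriers from the separated molecules; the geometries come from B3LYP-D3(BJ)/def2-SVP. This step's barrier is 12.3 kcal/mol at B3LYP-D3(BJ)/def2-SVP and 15.3 kcal/mol at B3LYP-D3(BJ)/def2-TZVP: it moves by +3.0 kcal/mol. Over 46 steps of the class, computed alike, that change has a median of +3.2 kcal/mol; its middle eight tenths run from +2.3 kcal/mol to +4.9 kcal/mol: this step lies inside that span. In eight of ten or more of these steps the class's median, added to the barrier at B3LYP-D3(BJ)/def2-SVP, gave the barrier at B3LYP-D3(BJ)/def2-TZVP to within 1.7 kcal/mol: on a next step of the class computed alike allow for that much. For this step the sum is 15.5 kcal/mol and the barrier at B3LYP-D3(BJ)/def2-TZVP 15.3 kcal/mol: 0.2 kcal/mol apart, within the allowance; without the median added the miss is 3.0 kcal/mol; this step is one of the 46 steps counted.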